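The molecule `C1CC([C:6]([CH2:1][CH2:3][CH:7]=[CH2:8])=[CH2:2])C1` is a chain of six reacting carbons with a double bond at each end. C6 carries a cyclobutyl ring and a terminal methylene, C2. C6 is also bonded to the methylene carbon C1. C1 is bonded to the methylene carbon C3, and C3 is bonded to C7. C7 is doubly bonded to the terminal methylene C8. C7 bears only hydrogen besides its chain neighbours. The four-membered ring is attached to C6 alone and appears unchanged in the product.

Which bonds have to change? C8-C2 forms between the two chain ends. C3-C1 breaks in the middle of the chain. C7-C3 rises to a double bond and C1-C6 rises to a double bond. C8-C7 drops to a single bond and C6-C2 drops to a single bond. The product `C1CC([C:6](=[CH2:1])[CH2:2][CH2:8][CH:7]=[CH2:3])C1` is the same compound as the reactant, with the labels exchanged. At the transition state the reacting atoms form a ring of six atoms, in the boat shape.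

What would one expect from these structures alone? The forecaster reasoned that a reaction whose product equals its reactant should have a profile symmetric about its top. From that symmetry it reasoned that the transition state would be central, and that the two bonds would change together along the path. The forecaster pictured a cyclic six-carbon arrangement and expected one smooth stage with no intermediate. For the height, the forecaster argued that the boat should cost more than the chair alternative, and that the alkyl group on C6 would take a little off the barrier.

Two conventions are needed for following the path. On the energies, barriers are counted from the minimum at the reactant end of the path; unless something else is named they are given in electronic energy, in the gas phase, at B3LYP-D3(BJ)/def2-SVP. On the electronic measures, the charges are IAO charges and the bond orders are of Wiberg's kind, in the IAO basis.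

Where do the chain ends C8 and C2 stand near the start of the stretch, and what does the central bond look like there? In the calculation, at 5% of the stretch of the path in which the bonds change the electronic energy at B3LYP-D3(BJ)/def2-SVP in the gas phase is 17.7 kcal/mol above the minimum at the reactant end of the path, with C8-C2 at 2.60 Å (bond order 0.05), C3-C1 at 1.66 Å (0.91).

Where along the stretch does the top lie? The transition state comes at 50% of the stretch of the path in which the bonds change. On its position: the blind forecast that the transition state would be central holds: judged by how far the bond changes have come, the transition state is central.

How high is that top? The optimised saddle point stands for a barrier in electronic energy above the minimum at the reactant end of the path at B3LYP-D3(BJ)/def2-SVP in the gas phase that comes to 38.2 kcal/mol. A single-point energy on the same geometries yields a barrier in electronic energy above the minimum at the reactant end of the path at ωB97M-V/def2-TZVP//B3LYP-D3(BJ)/def2-SVP in the gas phase that comes to 44.1 kcal/mol. As for the height, the blind forecast of 41.0 kcal/mol for the barrier in electronic energy above the minimum at the reactant end of the path at B3LYP-D3(BJ)/def2-SVP in the gas phase came out 2.8 kcal/mol too high.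

Beyond the top, the same two distances are the thing to watch, now with the new bond closing and the old partners C3 and C1 moving apart. The computed path shows that at 75% of the stretch of the path in which the bonds change the electronic energy at B3LYP-D3(BJ)/def2-SVP in the gas phase is 29.4 kcal/mol above the minimum at the reactant end of the path, with C8-C2 at 1.88 Å (bond order 0.77), C3-C1 at 2.42 Å (0.14).

Does one of the two bonds change ahead of the other? For the new bond, C8-C2 reaches half of its change at 54% of the stretch of the path in which the bonds change. For the old one, C3-C1 reaches half of its change at 46% of that stretch. Turning to the sequence, the blind forecast that the two bonds would change together along the path has the numbers leaning against it: they put the breaking of C3-C1 ahead, though not by enough on every measure for a firm call.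

Is there any pause on the way? The forecast that the path would run in one stage holds: along the path the bonds change in one stage.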